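`C[C:7](C)=[S+:1][O-:4].CCC[C:6]#[C:8]C`

Two bonds have to be made in this step, C7-C8 and O4-C6, and the drawing shows none that has to be broken outright: `C[C:7](C)=[S+:1][O-:4].CCC[C:6]#[C:8]C>>CCC[C:6]1=[C:8](C)[C:7](C)(C)[S:1][O:4]1`. As drawn, from left to right, this step is a 1,3-dipolar cycloaddition of a sulfine (a thiocarbonyl oxide) to an alkyne.

In the sulfine `C[C:7](C)=[S+:1][O-:4]`, C7 carries two methyl groups and a double bond to S1. S1 bears the formal positive charge and is bound to O4, which bears the formal negative charge. The alkyne `CCC[C:6]#[C:8]C` has the triple bond C8-C6, with a methyl group on C8 and a propyl group on C6. The three-atom chain of the sulfine ends in C7 and O4, and these two ends are the atoms that must take up the alkyne carbons: C7 goes to C8, and O4 goes to C6.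

The product `CCC[C:6]1=[C:8](C)[C:7](C)(C)[S:1][O:4]1` is a five-membered ring, in the sequence S1, O4, C6, C8, C7, and it carries no formal charges. C7-S1 drops to a single bond there, and C8-C6 drops to a double bond. S1-O4 is drawn as a single bond on both sides. C7 keeps its two methyl groups, and the ring holds C6 and C8 joined to each other.

The discussion here stays with this one step and with the atoms that the drawing names. For the energies that come next, the level is B3LYP-D3(BJ)/def2-SVP in the gas phase and the energies are given in electronic energy, unless something else is named; a barrier is counted from the complex of the two partners. For the bonds, by bond order is meant the Wiberg bond order in the IAO basis, by charge the IAO charge.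

The atoms to look at on the way up are C7 and C8, and O4 and C6. 25% into the stretch of the path in which the bonds change, the electronic energy at B3LYP-D3(BJ)/def2-SVP in the gas phase stands at 21.5 kcal/mol above the complex of the two partners; C7-C8 is 2.43 Å long (bond order 0.18), O4-C6 is 2.28 Å long (0.17).

Where does the transition state lie? The transition state comes at 38% of the stretch of the path in which the bonds change.

How high does it stand? The calculation arrives at a barrier in electronic energy above the complex of the two partners at B3LYP-D3(BJ)/def2-SVP in the gas phase that comes to 23.6 kcal/mol. Beside it stands a barrier in electronic energy above the complex of the two partners at ωB97M-V/def2-TZVP//B3LYP-D3(BJ)/def2-SVP in the gas phase that comes to 30.5 kcal/mol.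

How far have the two forming bonds come at the transition state? The two forming bonds have made 31% of their change in bond order at the transition state, on average: by that measure (under 40% early, over 60% late) it is early; where it lies on the way, in per cent of the stretch, is another measure. The path has a single stage.

The bonds to look at again are C7-C8 and O4-C6. 97% into the stretch of the path in which the bonds change, the electronic energy at B3LYP-D3(BJ)/def2-SVP in the gas phase stands at 27.2 kcal/mol below the complex of the two partners; C7-C8 is 1.62 Å long (bond order 0.93), O4-C6 is 1.46 Å long (0.96).

At 97% of that stretch the path is not yet at its end: the energy there lies 21.7 kcal/mol above the minimum at the product end of the path. The calculation gives a reaction energy of -48.9 kcal/mol in electronic energy between the minima at the two ends of the path at B3LYP-D3(BJ)/def2-SVP in the gas phase. The def2-SVP basis is too small for the bonds of oxidised sulfur. B3LYP-D3(BJ)/def2-SVP puts this step's reaction energy too low: on the same geometries ωB97M-V/def2-TZVP gives -41.3 kcal/mol.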